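What did the forecaster see first in `C=C[N:9]=[N+:5]=[N-:1].c1cc(C[C:3]#[CH:2])co1>>C=C[n:9]1[n:5][n:1][c:3](Cc2ccoc2)[cH:2]1`? The step drawn here, read from left to right, is a 1,3-dipolar cycloaddition of an azide to an alkyne. Partner A is `C=C[N:9]=[N+:5]=[N-:1]`, which bears N1, N5 and N9, and partner B is `[CH:2]#[C:3]Cc1ccoc1`, which bears C2 and C3.

Before any energy, read the drawing with me, because you can get a good deal from it alone. In partner A the three nitrogens form a chain: N9 carries the vinyl group, N5 sits in the middle with a formal positive charge, and N1 is the end atom with a formal negative charge. In partner B, C2 is the alkyne carbon that carries a hydrogen, and C3 carries the methylene group that leads to the furan ring. Two bonds form, N9-C2 and N1-C3. The product holds a five-membered ring with three nitrogens in a row.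

Now think along with the forecaster, who had nothing more than this. The forecaster reasoned that the frontier orbital gap would be large with no electron-withdrawing group on either partner. The forecaster inferred its barrier from that gap and from the entropy cost of bringing two molecules together.

How long should the forming bonds be at the transition state? The forecaster expected them to be similar in length and yet distinct. It reasoned that the furanylmethyl group and a weaker frontier-orbital match at that end would leave N1-C3 the longer of the two and N9-C2 the shorter.

And what should the transition state look like? The forecaster judged that bonds of those lengths would still be short of complete, and it concluded that the transition state would be central.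

You now have every guess on the table, so turn to the calculation and take the lengths one at a time. Start at the vinyl end of the azide, where the optimised structure has N9-C2 at 2.22 Å at the transition state. The forecast of 2.15 Å for N9-C2 proved 0.07 Å too short, which counts as a hit. At the other end of the azide stands N1-C3 at 2.15 Å. The forecast of 2.25 Å for N1-C3 proved 0.10 Å too long, which counts as a hit. Put the two side by side and you find that N9-C2 at the transition state, 2.22 Å, is longer than N1-C3, 2.15 Å. So the forecaster's guess that N1-C3 would be the longer of the two does not hold. For scale, the finished ring has N9-C2 at 1.37 Å at the product end of the path and N1-C3 at 1.37 Å.

How far have the bonds come, then? Lengths alone leave you comparing unlike things, so a second measure helps. Here the bond orders are of Wiberg's kind, in the IAO basis and the charges are IAO charges, at B3LYP-D3(BJ)/def2-SVP. On that measure the saddle point has N9-C2 with a bond order of 0.26 at the transition state and N1-C3 with a bond order of 0.30. Inside the two partners it carries N5-N1 with a bond order of 2.11 and C2-C3 with a bond order of 2.54. Now look at the progress of each forming bond: N9-C2 has covered 22% of the way to its product bond order, and N1-C3 has covered 23% of the way to its product bond order. On average the two forming bonds stand at 22% of their change in bond order. Turning to the look of the whole structure, the blind forecast that the transition state would be central does not hold: this is an early transition state. The path runs in one stage.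

Where does the electron density go on the way up? Follow one atom from each partner. For the vinyl-bearing nitrogen, the calculation has a charge of -0.25 e on N9 at the reactant end of the path and a charge of -0.17 e on N9 at the transition state. For the carbon that meets it, the values are a charge of -0.24 e on C2 at the reactant end of the path and a charge of -0.19 e on C2 at the transition state.

What remains is the price of getting there, and for that you need the ground rules: unless something else is named, an energy here is a free energy (harmonic, 1 atm) at ωB97M-V/def2-TZVP on geometries from B3LYP-D3(BJ)/def2-SVP in the gas phase and a barrier is counted from the separated molecules. Take the whole step before the climb. Overall the calculation has a reaction energy of -56.3 kcal/mol in free energy (harmonic, 1 atm) between the separate, relaxed molecules of the two sides at ωB97M-V/def2-TZVP//B3LYP-D3(BJ)/def2-SVP in the gas phase.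

And the climb itself? Split it into the work of bending each partner and the attraction that pays some of it back. On the bending, the electronic distortion energy of partner B at B3LYP-D3(BJ)/def2-SVP in the gas phase, 7.4 kcal/mol, is smaller than that of partner A, 18.8 kcal/mol. The full balance reads like this: the 18.8 kcal/mol of electronic energy to distort partner A, the 7.4 kcal/mol of electronic energy to distort partner B and the electronic interaction energy of -12.2 kcal/mol between them add up to the barrier of 14.0 kcal/mol in electronic energy above the separated molecules at B3LYP-D3(BJ)/def2-SVP in the gas phase. One last step takes you to the quantity you came for. In free energy the climb comes out as a 32.0 kcal/mol barrier in free energy (harmonic, 1 atm) above the separated molecules at ωB97M-V/def2-TZVP//B3LYP-D3(BJ)/def2-SVP in the gas phase. The blind forecast of 30.0 kcal/mol for the barrier in free energy (harmonic, 1 atm) above the separated molecules at ωB97M-V/def2-TZVP//B3LYP-D3(BJ)/def2-SVP in the gas phase proved 2.0 kcal/mol too low, which counts as a hit.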